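`C[C:5](=[O:1])[C:8](c1ccccn1)=[C:3]=[O:2].[CH2:9]=[O:4]`

Read as drawn, each reaction joins formaldehyde to a ketene that carries an acetyl group and a heteroaryl ring on one carbon, C8. The 2-pyridyl member is `C[C:5](=[O:1])[C:8](c1ccccn1)=[C:3]=[O:2].[CH2:9]=[O:4]>>C[C:5]1=[C:8](c2ccccn2)[C:3](=[O:2])[O:4][CH2:9][O:1]1`, and the oxazol-2-yl member is `C[C:5](=[O:1])[C:8](c1ncco1)=[C:3]=[O:2].[CH2:9]=[O:4]>>C[C:5]1=[C:8](c2ncco2)[C:3](=[O:2])[O:4][CH2:9][O:1]1`. C8 is bonded to C3 of the ketene unit and to C5 of the acetyl group. C5 carries the methyl group and O1, while C3 carries O2. Formaldehyde supplies C9 and O4. Two bonds form, O1-C9 and C3-O4. The new ring of the product is six-membered. The one change is the ring on C8, an atom that gains no new bond but stands next to C3, which does.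

The forecaster reasoned that a ring carbon bonded to both a nitrogen and an oxygen would pull on C8 more strongly than a pyridine carbon with one nitrogen neighbour. It reasoned that this pull would stabilize charge developing at C8 in the transition state. It thought that the five-membered ring would stand less in the way of the approaching formaldehyde. From these structures the oxazol-2-yl member was expected to have the lower barrier. The forecaster judged that one atom between the group and the forming bonds would limit the gap between the two barriers.

Barriers are counted from the separated molecules; unless something else is named they are given in electronic energy, in the gas phase, at ωB97M-V/def2-TZVP//B3LYP-D3(BJ)/def2-SVP. The blind forecast that the oxazol-2-yl member would have the lower barrier holds: the barrier in electronic energy above the separated molecules at ωB97M-V/def2-TZVP//B3LYP-D3(BJ)/def2-SVP in the gas phase for the 2-pyridyl member, 8.1 kcal/mol, is higher than that for the oxazol-2-yl member, 5.3 kcal/mol. On the size of the gap, the blind forecast of 1.5 kcal/mol for the gap by which the oxazol-2-yl member would lie below the other, both barriers taken in electronic energy above the separated molecules at ωB97M-V/def2-TZVP//B3LYP-D3(BJ)/def2-SVP in the gas phase, came out 1.3 kcal/mol too small, which counts as a hit. In the calculation, the barrier in electronic energy above the separated molecules at ωB97M-V/def2-TZVP//B3LYP-D3(BJ)/def2-SVP in the gas phase of the 2-pyridyl member lies 2.8 kcal/mol above that of the oxazol-2-yl member.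

The transition states come next. By bond order is meant the Wiberg bond order in the IAO basis, by charge the IAO charge, at B3LYP-D3(BJ)/def2-SVP. The varied group stands next to C3. The bond to ask about now is C3-O4. C3-O4 at the transition state of the 2-pyridyl member, 2.15 Å, is longer than that bond at the transition state of the oxazol-2-yl member, 2.11 Å. The calculation places 0.49 e on C3 at the transition state of the 2-pyridyl member and 0.51 e on C3 at the transition state of the oxazol-2-yl member. The other new bond is O1-C9, and each member's two bonds can now be set side by side. O1-C9 at the transition state of the 2-pyridyl member, 2.15 Å, and C3-O4, 2.15 Å, are about the same, and at the transition state of the 2-pyridyl member, O1-C9 and C3-O4 are about equally far along. The companion structure shows 2.14 Å for O1-C9 and 2.11 Å for C3-O4 at the transition state of the oxazol-2-yl member, and at the transition state of the oxazol-2-yl member, C3-O4 and O1-C9 are about equally far along. The two members are about the same in the O1-C9 distance, the charge on O1, the charge on C9 and the charge on O4, all at the transition state. Along the path, the transition state is early in both members.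

At the end of the step, the reaction energy in electronic energy between the separate, relaxed molecules of the two sides at ωB97M-V/def2-TZVP//B3LYP-D3(BJ)/def2-SVP in the gas phase for the 2-pyridyl member, -33.6 kcal/mol, is higher than that for the oxazol-2-yl member, -34.8 kcal/mol. A second pair of barriers stands beside the first: the barrier in electronic energy above the separated molecules at B3LYP-D3(BJ)/def2-SVP in the gas phase for the oxazol-2-yl member, 0.7 kcal/mol, is lower than that for the 2-pyridyl member, 4.7 kcal/mol.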